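Look at `CCC(=O)/[CH:1]=[CH:8]/[O:7][CH2:2]/[CH:6]=[CH:9]/C` and read off what sits where. C1 carries a propanoyl group and is doubly bonded to C8. C8 is tied to the ether oxygen O7, and O7 holds the methylene carbon C2. C2 leads on to C6, which is doubly bonded to C9, and C9 carries a methyl group. Now compare the product, `CCC(=O)[C@@H:1]([C@@H:9](C)[CH:6]=[CH2:2])[CH:8]=[O:7]`. The bond C1-C9 forms. The bond O7-C2 breaks. C8-O7 rises to a double bond, and so O7 ends up in an aldehyde. C2-C6 rises to a double bond. C1-C8 drops to a single bond, and C6-C9 drops to a single bond as well. At the transition state the reacting atoms form a ring of six atoms, in a boat shape, with the propanoyl carbonyl group s-cis to the reacting C1-C8 double bond.

What would you say with the structures alone in front of you? A forecaster who had seen no number tried it. The forecaster reasoned that both bond changes are coupled through the same cyclic array, so the path should run through a single transition state. The forecaster argued that the propanoyl group would pull electron density away from C1 and weaken its drive to attack C9. It reasoned that the methyl group on C9 would push in the same direction. So the breaking of O7-C2 was expected to come before the making of C1-C9. The forecaster judged that the boat would cost more than a chair, so the barrier should come out above a typical chair value. The forecaster pictured advanced breaking balanced against delayed making, and it reasoned that the transition state would therefore sit in the middle.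

Now walk the path with me. Two conventions come before any number: the bond orders are of Wiberg's kind, in the IAO basis, and barriers are counted from the minimum at the reactant end of the path; unless something else is named they are given in electronic energy, in the gas phase, at B3LYP-D3(BJ)/def2-SVP.

Where do the atoms stand at the start of the stretch? Keep your eye on the ether bond and on the gap between the two carbon ends: at 1% of the stretch of the path in which the bonds change the electronic energy at B3LYP-D3(BJ)/def2-SVP in the gas phase is 17.7 kcal/mol above the minimum at the reactant end of the path, with C1-C9 at 2.74 Å (bond order 0.03), O7-C2 at 1.50 Å (0.85).

Where is the top? In the calculation, the transition state lies at 42% of the stretch of the path in which the bonds change. On its position: the blind forecast that the transition state would be central holds: judged by how far the bond changes have come, the transition state is central. How high is it? The path's summit amounts to a 29.7 kcal/mol barrier in electronic energy above the minimum at the reactant end of the path at B3LYP-D3(BJ)/def2-SVP in the gas phase, and a single-point energy on the same geometry gives a 35.8 kcal/mol barrier in electronic energy above the minimum at the reactant end of the path at ωB97M-V/def2-TZVP//B3LYP-D3(BJ)/def2-SVP in the gas phase. As for the height, the blind forecast of 33.0 kcal/mol for the barrier in electronic energy above the minimum at the reactant end of the path at B3LYP-D3(BJ)/def2-SVP in the gas phase was 3.3 kcal/mol too high.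

Next, look beyond the summit and ask what remains of the ether bond and how close the carbons have come: at 74% of the stretch of the path in which the bonds change the electronic energy at B3LYP-D3(BJ)/def2-SVP in the gas phase is 22.1 kcal/mol above the minimum at the reactant end of the path, with C1-C9 at 2.09 Å (bond order 0.60), O7-C2 at 2.38 Å (0.07).

Do the two bonds change side by side or in sequence? The blind forecast that O7-C2 would change before C1-C9 along the path holds: along the path C1-C9 lags behind O7-C2. And the number of stages? The forecast that the path would run in one stage holds: along the path the bonds change in one stage.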